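Start with what the drawings settle. In `[CH2:8]=[CH:5][C:9](=[CH2:1])Br` the bromine stands on C9, an inner carbon of the diene. C9 carries the methylene end C1 and is joined to C5, and C5 carries the other methylene end C8. C1 therefore sits right next to the bromine-bearing carbon, while C8 stands two bonds from it. In `COC[CH:3]=[O:7]` the carbonyl carbon C3 bears a methoxymethyl group, and its oxygen is O7.

What has to be known next is which ends meet. On the meta paths C1-C3 and C8-O7 form, and the ring closes to `COC[C@H:3]1[CH2:1][C:9](Br)=[CH:5][CH2:8][O:7]1`. On the para paths C8-C3 and C1-O7 form, and the ring closes to a product drawn as `COC[C@@H]1CC=C(Br)CO1` on the exo path and `COC[C@H]1CC=C(Br)CO1` on the endo path. These are mirror images, and each path gives both enantiomers. Each regiochemistry comes in an endo and an exo form, and in all four the reacting atoms form a ring of six atoms at the transition state.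

What could be told of the four barriers from these drawings alone? The forecaster reasoned that C3 would be the electrophilic end of the carbonyl and that positive charge would build up on the diene. Bonding C3 to C1 should leave that charge on C9 beside the bromine, and its lone pairs could donate into it. Bonding C3 to C8 should leave the charge on C5 away from the bromine. The forecaster expected that both meta paths would lie below both para paths. The forecaster thought that the saturated methoxymethyl group would gain no electronic reward from the endo arrangement. The endo arrangement should place that group over the diene, and the exo arrangement should keep it away from the forming ring. The forecaster judged that exo would lie below endo within each regiochemistry. The forecaster expected that the exo meta path would have the lowest barrier, with the endo meta, exo para and endo para paths above it in that order.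

What follows is electronic energy at ωB97M-V/def2-TZVP on geometries from B3LYP-D3(BJ)/def2-SVP in the gas phase wherever nothing else is named, with each barrier counted from the separated molecules. The blind forecast that the barriers would rise in the order the exo meta path, the endo meta path, the exo para path and the endo para path does not hold: in rising order of the barrier in electronic energy above the separated molecules at ωB97M-V/def2-TZVP//B3LYP-D3(BJ)/def2-SVP in the gas phase: the endo meta path, 20.9 kcal/mol; the endo para path, 23.3 kcal/mol; the exo meta path, 24.5 kcal/mol, and the exo para path, 25.5 kcal/mol, about the same.

How wide is the spread? The four barriers cover a range of 4.6 kcal/mol between the lowest and the highest value of the barrier in electronic energy above the separated molecules at ωB97M-V/def2-TZVP//B3LYP-D3(BJ)/def2-SVP in the gas phase in the series. Within the meta pair, the barrier in electronic energy above the separated molecules at ωB97M-V/def2-TZVP//B3LYP-D3(BJ)/def2-SVP in the gas phase of the endo meta path lies 3.6 kcal/mol below that of the exo meta path. With both the ends and the arrangement changed, the barrier in electronic energy above the separated molecules at ωB97M-V/def2-TZVP//B3LYP-D3(BJ)/def2-SVP in the gas phase of the endo meta path lies 4.6 kcal/mol below that of the exo para path. Within the endo pair, the barrier in electronic energy above the separated molecules at ωB97M-V/def2-TZVP//B3LYP-D3(BJ)/def2-SVP in the gas phase of the endo para path lies 2.4 kcal/mol above that of the endo meta path. The endo meta path is favoured over the endo para path, of the paths computed.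

Do the products differ in energy? In rising order of the reaction energy in electronic energy between the separate, relaxed molecules of the two sides at ωB97M-V/def2-TZVP//B3LYP-D3(BJ)/def2-SVP in the gas phase: the endo para path, -30.8 kcal/mol, and the exo para path, -30.8 kcal/mol, and the endo meta path, -30.5 kcal/mol, and the exo meta path, -30.5 kcal/mol, about the same.

How far have the new bonds come at each saddle point? Here bond orders are Wiberg bond orders in the IAO basis, at B3LYP-D3(BJ)/def2-SVP. C1-C3 stands at 47% of its change in bond order at the transition state of the endo meta path, and C8-O7 stands at 35% of its change in bond order. The two forming bonds have made 41% of their change in bond order on average, and the transition state of the endo meta path is central. Turning to the meta exo case, C1-C3 stands at 48% of its change in bond order at the transition state of the exo meta path, and C8-O7 stands at 32% of its change in bond order. At the transition state of the exo meta path, C8-O7 is less advanced than C1-C3. The two forming bonds have made 40% of their change in bond order on average at the transition state of the exo meta path, and the transition state of the exo meta path is early.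

And the para paths? The two forming bonds have made 42% of their change in bond order on average at the transition state of the endo para path, and the transition state of the endo para path is central. The two forming bonds have made 41% of their change in bond order on average at the transition state of the exo para path, and the transition state of the exo para path is central.

How evenly do the two bonds share the change? The two meta paths have a synchronicity of 0.85 at the transition state of the endo meta path and a synchronicity of 0.80 at the transition state of the exo meta path. The two para paths have a synchronicity of 0.90 at the transition state of the endo para path and a synchronicity of 0.91 at the transition state of the exo para path.

One check remains: what does the geometry's own level give? The endo meta path has a 15.3 kcal/mol barrier in electronic energy above the separated molecules at B3LYP-D3(BJ)/def2-SVP in the gas phase on the endo meta path. The endo para path comes to a 17.9 kcal/mol barrier in electronic energy above the separated molecules at B3LYP-D3(BJ)/def2-SVP in the gas phase on the endo para path. The exo meta path shows a 19.1 kcal/mol barrier in electronic energy above the separated molecules at B3LYP-D3(BJ)/def2-SVP in the gas phase on the exo meta path. The exo para path has a 20.2 kcal/mol barrier in electronic energy above the separated molecules at B3LYP-D3(BJ)/def2-SVP in the gas phase on the exo para path.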